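The reactant end of the path has two partners, the selenide `C[Se]c1ccc(F)cc1` and the peracid `O=C(OO)C1CC1`. With its named atoms, the whole change is drawn as `C[Se:1]c1ccc(F)cc1.C1CC1[C:2](=[O:6])[O:5][OH:3]>>C[Se@:1](c1ccc(F)cc1)=[O:3].C1CC1[C:2]([OH:6])=[O:5]`. As drawn, from left to right, this step is an oxidation of a selenide to the selenoxide by a peracid. In the selenide, Se1 carries a methyl group and a phenyl ring with a fluorine atom para to selenium. The peracid carries a three-membered carbon ring. Its C2 is joined to O6 by a double bond and to O5 by a single bond, O5 is joined to O3, and O3 carries H3. Comparing the two sides of the drawing, two bonds form and two break. Se1-O3 forms and O3-O5 breaks, so O3 passes from the peracid to selenium. O3-H3 breaks and H3-O6 forms, so H3 passes from O3 to O6. C2-O6 drops to a single bond and O5-C2 rises to a double bond, which turns the peracid into the carboxylic acid `O=C(O)C1CC1`, and selenium becomes part of the selenoxide `C[Se@@:1](=[O:3])c1ccc(F)cc1`. O3 thus stands in three of the four bonds that form or break.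

Energy and bond changes along the path come next. Throughout, energies are given in electronic energy at B3LYP-D3(BJ)/def2-SVP in the gas phase and a barrier is counted from the complex of the two partners, unless something else is named. Further, by bond order is meant the Wiberg bond order in the IAO basis, by charge the IAO charge. The atoms to watch are O3 and H3. The point at 3% of the stretch of the path in which the bonds change has an electronic energy at B3LYP-D3(BJ)/def2-SVP in the gas phase of 8.7 kcal/mol above the complex of the two partners, with 2.64 Å for Se1-O3 (bond order 0.09), 1.81 Å for H3-O6 (0.09), 0.99 Å for O3-H3 (0.75), 1.47 Å for O3-O5 (0.89).

Where does the transition state lie along the path? The transition state is reached at 36% of the stretch of the path in which the bonds change. How high is it? The calculation assigns the step a barrier of 12.9 kcal/mol above the complex of the two partners, in electronic energy at B3LYP-D3(BJ)/def2-SVP in the gas phase. The same saddle point carries a barrier of 21.0 kcal/mol above the complex of the two partners, in electronic energy at ωB97M-V/def2-TZVP//B3LYP-D3(BJ)/def2-SVP in the gas phase. Is that transition state early or late? Early or late is judged here by the bond orders: on average the four forming and breaking bonds have come 23% of their way at the transition state (early under 40%, late over 60%), which makes it early; the place on the way, in per cent of the stretch, is a second measure. How do Se1-O3 and H3-O6 compare there, and O3-O5 and O3-H3? At the transition state, Se1-O3 is further along than H3-O6, and at the transition state, O3-H3 is less advanced than O3-O5. What of O3-H3 and H3-O6? H3-O6 and O3-H3 are about equally far along at the transition state.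

Do the four bonds change together or one after the other? Along the path Se1-O3 changes before O3-H3, and along the path O3-H3 lags behind O3-O5. And the two bonds at H3? Along the path H3-O6 and O3-H3 change together. Along the path the bonds change in one stage.

The next point again concerns Se1-O3 and O3-O5. The point at 49% of the stretch of the path in which the bonds change has an electronic energy at B3LYP-D3(BJ)/def2-SVP in the gas phase of 12.0 kcal/mol above the complex of the two partners, with 2.17 Å for Se1-O3 (bond order 0.54), 1.69 Å for H3-O6 (0.14), 1.01 Å for O3-H3 (0.72), 1.92 Å for O3-O5 (0.41). From the point at 49% of that stretch the energy has 46.6 kcal/mol yet to fall to the minimum at the product end of the path. The calculation finds a -34.6 kcal/mol reaction energy between the minima at the two ends of the path, in electronic energy at B3LYP-D3(BJ)/def2-SVP in the gas phase.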